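The forecaster thought at once of boron and its empty p orbital. We write the step on the board: `Fc1ccc(/[CH:7]=[CH:3]/[CH2:8][B:4](F)F)cc1>>Fc1ccc([C@H:7]([B:4](F)F)[CH:3]=[CH2:8])cc1`. The step drawn here, read from left to right, is a 1,3-borotropic shift of an allylboron compound.

Let us read the drawing from left to right. In the reactant, B4 carries two fluorines and is bonded to the methylene carbon C8. C8 is bonded to C3, C3 is double-bonded to C7, and C7 carries a para-fluorophenyl ring. On the right, B4 stands on C7, and C8 has become the terminal methylene of a vinyl group. The ring stays on C7 and the two fluorines stay on B4. So B4-C7 forms and B4-C8 breaks, while C3-C7 drops to a single bond and C8-C3 rises to a double bond. We have one boron atom, a chain of three carbons and four bonds to watch.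

The forecaster pictured the empty orbital reaching both ends of the allyl unit in one cyclic transition state. The forecaster reasoned that the two fluorines would donate into that orbital and damp the Lewis acidity of boron, which would raise the barrier. The forecaster argued that the fluorophenyl ring on C7 would stabilise the charge on the allyl carbons and would lower the barrier somewhat. It reasoned that the product would give up the conjugation of the alkene with the arene and would be less stable than the reactant. It concluded that the step should be endothermic and should have a late transition state. Such a transition state would have a fairly short B4-C7 bond and a B4-C8 bond stretched beyond it. The forecaster concluded with one expected figure for the barrier and one expected distance for each of the two bonds, along with a late transition state.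

Now we go to the computed structures. The path has a single stage. How long does the departing bond become on the way to the top of the pass? The optimised structure has B4-C8 measuring 1.57 Å at the reactant end of the path. At the saddle point we read B4-C8 measuring 1.87 Å at the transition state. The forecast of 2.20 Å for B4-C8 proved 0.33 Å too long.

What do we find at the other end of the chain, where boron arrives? The saddle point has B4-C7 measuring 1.80 Å. The forecast of 2.00 Å for B4-C7 proved 0.20 Å too long. The path then ends with B4-C7 measuring 1.57 Å at the product end of the path.

Lengths are one way to follow these atoms, and electrons are another. Charges are IAO charges and bond orders are Wiberg bond orders in the IAO basis, at B3LYP-D3(BJ)/def2-SVP. Boron is the atom on the move. For B4 we write down 0.74 e on B4 at the reactant end of the path and then 0.67 e on B4 at the transition state. For C8, the carbon that boron leaves, the board gets -0.44 e on C8 at the reactant end of the path and then -0.35 e on C8 at the transition state. For C7, the carbon that receives boron, we write -0.14 e on C7 at the reactant end of the path and then -0.22 e on C7 at the transition state.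

Now the bonds themselves, all four of them, at the top of the pass. The two bonds to boron stand at a bond order of 0.53 for B4-C7 and a bond order of 0.49 for B4-C8. In the carbon chain we find a bond order of 1.32 for C8-C3 and a bond order of 1.21 for C3-C7. What share of the road has each bond to boron covered? B4-C7 has covered 56% of the way to its product bond order. B4-C8 has covered 49% of the way to its product bond order. On average the two forming and breaking bonds stand at 53% of their change in bond order. The calculation adds a synchronicity of 0.94 at the transition state. Where, then, does the saddle point sit between the two ends of the path? The blind forecast that the transition state would be late does not hold: the saddle point is central.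

That leaves the energy of the step. Unless something else is named, barriers are counted from the minimum at the reactant end of the path and given in electronic energy with zero-point energy, in the gas phase, at ωB97M-V/def2-TZVP//B3LYP-D3(BJ)/def2-SVP. We take the balance between the two ends to begin with, and the calculation yields a reaction energy of 4.8 kcal/mol at ωB97M-V/def2-TZVP//B3LYP-D3(BJ)/def2-SVP in the gas phase, in electronic energy with zero-point energy, between the minima at the two ends of the path. Next we ask what a surrounding medium does to the climb. Going from the gas phase to a conductor-like polarizable continuum model of acetonitrile at B3LYP-D3(BJ)/def2-SVP, in electronic energy, lowers the barrier, counted from the reactant at its lowest located minimum, by 1.9 kcal/mol. Going from the gas phase to the SMD (solvation model based on density) continuum model of acetonitrile at B3LYP-D3(BJ)/def2-SVP, in electronic energy, lowers the barrier, counted from the reactant at its lowest located minimum, by 1.6 kcal/mol. Going from the gas phase to the SMD (solvation model based on density) continuum model of toluene at B3LYP-D3(BJ)/def2-SVP, in electronic energy, moves the barrier, counted from the reactant at its lowest located minimum, by 0.6 kcal/mol: the two values count as about the same. Last comes the height of the pass itself. Keeping the structures of the saddle point and of the minima on both sides as B3LYP-D3(BJ)/def2-SVP gave them, the barrier in electronic energy with zero-point energy above the minimum at the reactant end of the path in the gas phase is 32.0 kcal/mol at B3LYP-D3(BJ)/def2-SVP, 28.0 kcal/mol at M06-2X/6-31G(d), 31.1 kcal/mol at ωB97X-D/6-311+G(d,p), 31.9 kcal/mol at ωB97X-D/def2-TZVP and 30.7 kcal/mol at ωB97M-V/def2-TZVP. The blind forecast of 25.0 kcal/mol for the barrier in electronic energy with zero-point energy above the minimum at the reactant end of the path at ωB97M-V/def2-TZVP//B3LYP-D3(BJ)/def2-SVP in the gas phase proved 5.7 kcal/mol too low.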